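`CC(=O)[C:7](C)=[N+:4]=[N-:5].c1cc([C:2]#[CH:6])ccn1>>CC(=O)[C@:7]1(C)[N:4]=[N:5][C:2](c2ccncc2)=[CH:6]1`

`CC(=O)[C:7](C)=[N+:4]=[N-:5].FC(F)[C:2]#[CH:6]>>CC(=O)[C@:7]1(C)[N:4]=[N:5][C:2](C(F)F)=[CH:6]1`

Each of the two reactions drawn here, read from left to right, is a 1,3-dipolar cycloaddition of a diazo compound to an alkyne.

What stays the same in both reactions is the diazo compound, `CC(=O)[C:7](C)=[N+:4]=[N-:5]`, a diazo ketone: C7 carries a methyl group and an acetyl group and is joined to N4, which is joined to the terminal nitrogen N5. The alkyne is terminal in each case, with a hydrogen on C6 and the substituent on C2.

The bond changes are shared as well. In the 4-pyridyl member and the difluoromethyl member alike, two bonds form, C7-C6 and N5-C2, and no bond of the drawing breaks outright. C7-N4 drops to a single bond, and C6-C2, drawn triple in the alkyne, is drawn double in the product.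

The one group that is changed is the substituent on C2. In the 4-pyridyl member it is a pyridine ring, joined to C2 through the ring carbon opposite the ring nitrogen. In the difluoromethyl member it is a carbon bearing two fluorine atoms and one hydrogen. Either way the group sits directly on a reacting atom, C2, one end of the new N5-C2 bond.

Each product is a ring of five atoms, in the sequence C7, N4, N5, C2, C6, with a double bond between N4 and N5. C7 is a saturated ring carbon that holds the methyl and acetyl groups.

Electronic energy and the level B3LYP-D3(BJ)/def2-SVP apply to every barrier here; the geometries come from the gas phase for both media; a gap is called only where it is larger than 1.0 kcal/mol; for either member a barrier is the height above the separated molecules.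

The 4-pyridyl member's barrier stands at 12.2 kcal/mol and the difluoromethyl member's at 10.1 kcal/mol in the gas phase; between the two lies a gap of 2.1 kcal/mol, the difluoromethyl member being the lower.

In a conductor-like polarizable continuum model of toluene the barrier is 12.9 kcal/mol for the 4-pyridyl member and 11.1 kcal/mol for the difluoromethyl member; the difluoromethyl member's is the lower by 1.8 kcal/mol.

The 4-pyridyl member's barrier moves by +0.7 kcal/mol from the gas phase to the conductor-like model of toluene, the difluoromethyl member's by +1.0 kcal/mol; the gap between the two, counted as the difluoromethyl member's barrier less the 4-pyridyl member's, changes from -2.1 kcal/mol to -1.8 kcal/mol, by 0.3 kcal/mol.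

Across 326 counted pairs of 312 reactions in this class, a barrier's move has a median size of 0.9 kcal/mol, a gap's move one of 0.3 kcal/mol, and eight of ten gaps move by no more than 0.7 kcal/mol; 225 of the pairs have a gap that is called in the gas phase: in the conductor-like model of toluene the order is kept in 211 of these, turned round in none and too close to call in 14; the count takes in this pair too.

If a further pair of this class is in question, the gap in the gas phase carries over to the conductor-like model of toluene as it is, within 0.7 kcal/mol in eight cases of ten; a barrier by itself moves by 0.9 kcal/mol in the median, at least twice as far as a gap (0.3 kcal/mol); how true the continuum model is lies outside these numbers.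

For this pair the gap's move is 0.3 kcal/mol: within the 0.7 kcal/mol that covers eight cases of ten; the pair's order holds: the difluoromethyl member has the lower barrier in the gas phase and in the conductor-like model of toluene.

How often such an estimate holds was counted on some computed cases of the class; for further cases it may hold less often.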